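`CC[N:1]=[N+:6]=[N-:3].CS(=O)(=O)[C:4](C)=[CH2:8]`

The ring of reacting atoms at the saddle point has five atoms, N1, N6, N3, C8 and C4, and they carry their labels in the step as drawn: `CC[N:1]=[N+:6]=[N-:3].CS(=O)(=O)[C:4](C)=[CH2:8]>>CC[N:1]1[N:6]=[N:3][CH2:8][C@@:4]1(C)S(C)(=O)=O`. Reading the left side: in the azide, N1 carries the ethyl group, N6 in the middle has the formal plus charge and N3 at the end has the formal minus charge. In the alkene, C4 carries a methyl group and the methylsulfonyl group, and C8 is the methylene end. The step drawn here, read from left to right, is a 1,3-dipolar cycloaddition of an azide to an alkene. Two bonds form, N1-C4 and N3-C8. C4-C8 drops to a single bond, and N1-N6 drops to a single bond as well. In the product, C4 has four different neighbours: N1, C8, the methyl carbon and the sulfur of the methylsulfonyl group.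

Open questions for these notes: how high is the barrier of this step, what does the reaction energy come to, and how far do those two numbers differ from level to level? The saddle point and the minima on both sides were optimised at B3LYP-D3(BJ)/def2-SVP, and every other level below is a single point on those structures. The level is B3LYP-D3(BJ)/def2-SVP in the gas phase, the energies are given in electronic energy and a barrier is counted from the separated molecules, unless something else is named.

For the climb to the saddle point, the calculation gives a barrier that comes to 6.1 kcal/mol above the separated molecules, in electronic energy at B3LYP-D3(BJ)/def2-SVP in the gas phase. Between the two sides of the step there is a reaction energy that comes to -34.1 kcal/mol between the separate, relaxed molecules of the two sides, in electronic energy at B3LYP-D3(BJ)/def2-SVP in the gas phase. These two are my reference for the shifts.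

The next level keeps the basis set and swaps the functional. This single point has a barrier that comes to 5.7 kcal/mol above the separated molecules, in electronic energy at PBE0-D3(BJ)/def2-SVP//B3LYP-D3(BJ)/def2-SVP in the gas phase. For the two sides of the step, it has a reaction energy that comes to -41.1 kcal/mol between the separate, relaxed molecules of the two sides, in electronic energy at PBE0-D3(BJ)/def2-SVP//B3LYP-D3(BJ)/def2-SVP in the gas phase. With B3LYP-D3(BJ)/def2-SVP as the reference, PBE0-D3(BJ)/def2-SVP//B3LYP-D3(BJ)/def2-SVP moves the barrier, counted from the separated molecules, by no more than 0.4 kcal/mol, in electronic energy in the gas phase: the two values count as about the same.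

The last level swaps the functional and the basis set at once. Here the step has a barrier that comes to 18.5 kcal/mol above the separated molecules, in electronic energy at ωB97X-D/def2-TZVP//B3LYP-D3(BJ)/def2-SVP in the gas phase. Its two sides are separated by a reaction energy that comes to -30.0 kcal/mol between the separate, relaxed molecules of the two sides, in electronic energy at ωB97X-D/def2-TZVP//B3LYP-D3(BJ)/def2-SVP in the gas phase. With B3LYP-D3(BJ)/def2-SVP as the reference, ωB97X-D/def2-TZVP//B3LYP-D3(BJ)/def2-SVP gives a barrier, counted from the separated molecules, that is 12.4 kcal/mol higher, in electronic energy in the gas phase.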